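`Fc1ccccc1[C:2]([CH:6]=[C:1]=[O:9])=[O:10].FC(F)(F)[CH:4]=[O:3]>>Fc1ccccc1[C:2]1=[CH:6][C:1](=[O:9])[O:3][C@@H:4](C(F)(F)F)[O:10]1`

`Fc1ccccc1[C:2]([CH:6]=[C:1]=[O:9])=[O:10].C[CH:4]=[O:3]>>C[C@H:4]1[O:10][C:2](c2ccccc2F)=[CH:6][C:1](=[O:9])[O:3]1`

The pair shown is made of two reactions of a single class: each time, from left to right as drawn, a [4+2] cycloaddition of an alpha-oxoketene with a carbonyl compound to a 1,3-dioxin-4-one.

The trifluoromethyl member and the methyl member start from the same ketene. A fluorinated benzene ring stands on the carbonyl carbon C2, whose oxygen is O10, and C2 is joined through C6 to the ketene carbon C1, which holds O9. The second molecule on the left-hand side is in each case an aldehyde, with C4 as its carbonyl carbon and O3 as its oxygen. The right-hand side of each reaction holds one molecule, built around a six-membered ring. Going round that ring from C2, one meets C6, C1, O3, C4 and O10. Two bonds are new, O10-C4 and C1-O3, and they tie the two partners into the ring. No link between two atoms is lost outright; the bonds that are gone are second bonds of double bonds. O10-C2 drops to a single bond, C6-C1 drops to a single bond, and C4-O3 drops to a single bond, while C2-C6 rises to a double bond. The one group that differs stands on C4: a trifluoromethyl group in the trifluoromethyl member, a methyl group in the methyl member. On the left-hand side it is on the aldehyde carbon, an atom whose bonds change. On the right-hand side it is on that same atom, now the ring carbon between O3 and O10, which carries the new bond O10-C4. The neighbour O3 carries the other new bond.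

Gas phase and electronic energy are common to the four reaction energies; the same structures, those optimised at B3LYP-D3(BJ)/def2-SVP, are used at both levels; a difference of 1.0 kcal/mol or less is too close to call; above that, the lower reaction energy is the more negative or less positive one; one definition serves both members: right-hand side less left-hand side, taken between the separate, relaxed molecules of the two sides.

For the reaction energy at B3LYP/def2-SVP the calculation returns -29.5 kcal/mol for the trifluoromethyl member and -28.7 kcal/mol for the methyl member; with a difference of 0.8 kcal/mol no lower member is named.

The reaction energies at B3LYP-D3(BJ)/def2-SVP are -35.5 kcal/mol (the trifluoromethyl member) and -33.7 kcal/mol (the methyl member): a difference of 1.8 kcal/mol, and the trifluoromethyl member lies lower.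

The methyl member's reaction energy less the trifluoromethyl member's equals the energy of an exchange on paper, in which the methyl member's reaction runs forwards and the trifluoromethyl member's backwards.

Putting B3LYP-D3(BJ)/def2-SVP in place of B3LYP/def2-SVP shifts the trifluoromethyl member's reaction energy by -6.0 kcal/mol and the methyl member's by -5.0 kcal/mol; the difference was +0.8 kcal/mol and becomes +1.8 kcal/mol: a change of 1.0 kcal/mol.

For this class the count runs over 824 pairs, which draw on 468 reactions: a reaction energy shifts by 5.6 kcal/mol in the median, a difference by 0.5 kcal/mol (sizes only); eight in ten differences change by 1.1 kcal/mol at most; for the 568 pairs that can be ranked at B3LYP/def2-SVP, the ranking at B3LYP-D3(BJ)/def2-SVP is the same in 499, reversed in 1 and too close to call in 68; the pairs counted for the class include this pair.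

On a further pair from this class, the difference at B3LYP/def2-SVP is kept as the estimate at B3LYP-D3(BJ)/def2-SVP, with 1.1 kcal/mol either way covering eight cases out of ten; the lower member stays the lower in 499 of 568 pairs that can be ranked; single reaction energies are shifted at least twice as much, 5.6 kcal/mol against 0.5 kcal/mol in the median; whether either level is right in itself, these counts do not say.

The rule, applied to this pair, misses by 1.0 kcal/mol, within the 1.1 kcal/mol allowed; the call is too close at B3LYP/def2-SVP; at B3LYP-D3(BJ)/def2-SVP the lower reaction energy belongs to the trifluoromethyl member.

How often such an estimate holds was counted on some computed cases of the class; for further cases it may hold less often.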